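In `C[C:2]([CH3:8])=[CH:10][CH-:4][N+:6]#[C:5]c1ccccc1F>>C[C:2](=[CH2:8])/[CH:10]=[CH:4]\[N:6]=[CH:5]\c1ccccc1F`, C8 is a methyl carbon on C2, C2 carries a second methyl group, and C5 carries a phenyl ring with fluorine on the ring carbon next to the point of attachment. The step drawn here, read from left to right, is a [1,6] shift of hydrogen from a methyl group, cis to the dipole on the far carbon of the vinyl group, to the nitrile carbon of a C-vinyl nitrile ylide, giving a 2-azatriene. As drawn, C2 has a double bond to C10, and C10, with one hydrogen, is joined to C4. C4 bears one hydrogen and the formal negative charge. It is bonded to N6, which bears the formal positive charge and has a triple bond to C5. H8 is one of the three hydrogens of the C8 methyl group. The H8-C8 bond breaks and the H8-C5 bond forms. C8-C2 rises to a double bond, C2-C10 drops to a single bond, and C10-C4 rises to a double bond. The product carries no formal charge: C8 is now a methylene end on C2, and C5 bears the former H8 and the fluorinated ring, with a double bond to N6. The two barriers are taken from the reactant at its lowest located minimum; one level serves throughout, B3LYP-D3(BJ)/def2-SVP in the gas phase, for geometries and harmonic frequencies too; in this class one molecule passes through the saddle point. The energy that vibrations keep at absolute zero, the zero-point energy, differs between starting point and saddle point: that difference is added to the electronic barrier. The correction of -2.1 kcal/mol carries this step's electronic barrier, 12.3 kcal/mol, to the barrier with zero-point energy, 10.2 kcal/mol. Four in five of 166 counted steps of the class show a correction from -2.5 kcal/mol to -2.0 kcal/mol, median -2.2 kcal/mol; this step's correction lies inside that range. For a further step of the class: its electronic barrier less 2.2 kcal/mol, margin 0.3 kcal/mol: enough in at least four of five counted steps. Applied here the rule yields 10.1 kcal/mol, the calculation 10.2 kcal/mol; that leaves 0.1 kcal/mol, which is inside the margin.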